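`C[C:9]#[N+:3][S-:7].COC(=O)O[CH:5]=[C:6](C)C>>COC(=O)O[C@@H:5]1[C:9](C)=[N:3][S:7][C:6]1(C)C`

`[CH:9]#[N+:3][S-:7].COC(=O)O[CH:5]=[C:6](C)C>>COC(=O)O[C@@H:5]1[CH:9]=[N:3][S:7][C:6]1(C)C`

The two reactions drawn here belong to one class: read from left to right, each is a 1,3-dipolar cycloaddition of a nitrile sulfide to an alkene.

What stays the same in both members: the alkene. It has a methyl carbonate group on C5, attached through an oxygen atom, and one hydrogen there too; C6, the other alkene carbon, carries two methyl groups. The second partner in each member is a nitrile sulfide, an open chain C9-N3-S7, with a positive charge drawn on N3 and a negative charge on S7. Two bonds form, and they are the same two in both members: C9-C5 at one end of the chain, S7-C6 at the other. C5-C6 drops to a single bond. C9-N3 is drawn triple in the reactant and double in the product. Nothing breaks as drawn. The one difference sits on C9: a methyl group in the methyl member, a hydrogen in the hydrogen member. C9 gains a bond in the reaction, so the changed group stands directly on a reacting atom. Each product is a five-membered ring of one sulfur, one nitrogen and three carbons, neutral as drawn. The carbonate stays on C5, the two methyl groups stay on C6, and the changed group stays on C9, which is double-bonded to N3.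

No structure is optimised anew for the other kind of energy: geometries and harmonic frequencies are those of B3LYP-D3(BJ)/def2-SVP; the barriers are given at B3LYP-D3(BJ)/def2-SVP, in the gas phase, all of them; for either member a barrier is the height above the separated molecules; gaps of 1.0 kcal/mol or less are left uncalled; 298.15 K and 1 atm, ideal gas, are the conditions of the free energies; two freely moving molecules have become one body at the saddle point, which trades translation and rotation for vibration, and the free energy counts this trade where the electronic energy does not.

The barriers in electronic energy are 8.1 kcal/mol for the methyl member and 6.6 kcal/mol for the hydrogen member; between the two lies a gap of 1.5 kcal/mol, the hydrogen member being the lower.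

In free energy the calculation gives 20.9 kcal/mol for the methyl member and 19.3 kcal/mol for the hydrogen member: the hydrogen member has the lower barrier, by 1.6 kcal/mol.

Between electronic energy and free energy the two barriers move by +12.8 kcal/mol (the methyl member) and +12.7 kcal/mol (the hydrogen member); with its sign, as the hydrogen member's barrier less the methyl member's, the gap reads -1.5 kcal/mol and then -1.6 kcal/mol: a move of 0.1 kcal/mol.

For the 529 pairs counted in this class, which 374 reactions make up, the sizes of the moves have these medians: 13.0 kcal/mol for a barrier, 0.4 kcal/mol for a gap; for eight of ten gaps the move is 1.0 kcal/mol or less; of the 285 pairs whose gap is called in electronic energy, the order in free energy is the same in 230, the reverse in 1 and too close to call in 54; this pair is one of those counted.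

For a further pair of this class, what the gap is in electronic energy serves as the estimate in free energy, and eight of ten stay within 1.0 kcal/mol of that; a barrier by itself moves by 13.0 kcal/mol in the median, at least twice as far as a gap (0.4 kcal/mol); these numbers leave aside how near the harmonic treatment comes to the truth.

With 0.1 kcal/mol, the move of this pair's gap lies within the allowance of 1.0 kcal/mol; and the order stands: the lower barrier is the hydrogen member's in electronic energy and in free energy.

How often such an estimate holds was counted on some computed cases of the class; for further cases it may hold less often.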